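`C/[N+:7]([CH2-:9])=[CH:3]/C#N.C[C:8]#[CH:1]`

On seeing the structures, the forecaster thought of a cycloaddition between an ylide and an alkyne. The forecaster reasoned that the cyano group on C3 would pull electron density away from that end, and that the methylene end C9 would therefore be the richer terminus. It reasoned that the filled orbital of the ylide and the empty orbital of the alkyne would carry the main interaction, with C9 expected to attack the terminal carbon C1. The junction of C3 and C8, where the cyano-bearing and the methyl-bearing carbons meet, was thought to offer the poorer orbital match, so the forecaster expected C3-C8 to be the longer of the two new contacts at the saddle point. On the barrier, the forecaster argued that ylides of this type should react readily, that a terminal alkyne would be a reluctant partner, and that the cyano group should stabilise the ylide and so add something to the climb. The forecaster judged that trading two pi bonds for two sigma bonds should release a great deal of energy, and it inferred that the transition state would therefore come early, with both new bonds expected to be long.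

What has to be known before any of this can be tested? To begin with, who is who: partner A is `[CH2-:9]/[N+:7](C)=[CH:3]\C#N`, which bears C3, N7 and C9, and partner B is `[CH:1]#[C:8]C`, which bears C1 and C8. As drawn, C3-C8 forms and C9-C1 forms, and the product `CC1=CCN(C)[C@H]1C#N` is a five-membered ring holding one nitrogen.

The next question is where the atoms stand at the saddle point. Does the path pause anywhere on its way? In the calculation, the path runs in one stage. For the contact at the cyano-bearing carbon, the optimised structure has a C3-C8 distance of 2.59 Å at the transition state. On that distance, the forecast of 2.45 Å for C3-C8 is 0.14 Å shorter than the calculated value and counts as a hit. At the methylene end the geometry shows a C9-C1 distance of 2.28 Å. The forecast of 2.25 Å for C9-C1 is 0.03 Å shorter than the calculated value and counts as a hit.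

A distance alone does not say how much bonding has built up, and a sceptic asks for a measure of that as well. The convention comes before the figures: bond orders are Wiberg bond orders in the IAO basis and charges are IAO charges, at B3LYP-D3(BJ)/def2-SVP. By that measure, the bond order of C3-C8 at the transition state, 0.19, is smaller than that of C9-C1, 0.29. The alkyne bond itself keeps a C8-C1 bond order of 2.58 at the transition state. How far along is the whole event? Here on average the two forming bonds stand at 23% of their change in bond order. As to the position of the saddle point, the blind forecast that the transition state would be early holds: the saddle point is early.

What does it cost to reach this geometry, and what comes back? An energy needs its convention stated once: unless something else is named, an energy here is an enthalpy at ωB97M-V/def2-TZVP on geometries from B3LYP-D3(BJ)/def2-SVP in the gas phase, and a barrier is counted from the complex of the two partners. Bending the two molecules is one side of the ledger, where the electronic distortion energy of partner A at B3LYP-D3(BJ)/def2-SVP in the gas phase, 7.9 kcal/mol, and that of partner B, 7.8 kcal/mol, are about the same. On the other side stands an electronic interaction energy of -13.9 kcal/mol between the two distorted partners at the transition state at B3LYP-D3(BJ)/def2-SVP in the gas phase. How much heat does closing the ring set free? The computed path ends with a reaction energy in enthalpy between the minima at the two ends of the path at ωB97M-V/def2-TZVP//B3LYP-D3(BJ)/def2-SVP in the gas phase that comes to -68.8 kcal/mol.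

One question remains, how high the climb is, and a careful reader wants to know whether the answer hangs on the functional. Several were tried: on the geometries optimised at B3LYP-D3(BJ)/def2-SVP, the saddle point's and those of the minima on both sides, the barrier in enthalpy above the complex of the two partners in the gas phase comes to 7.5 kcal/mol at B3LYP-D3(BJ)/def2-SVP, 8.6 kcal/mol at B3LYP/6-31G(d), 9.4 kcal/mol at M06-2X/def2-TZVP, 10.1 kcal/mol at ωB97X-D/6-311+G(d,p) and 9.0 kcal/mol at ωB97M-V/def2-TZVP. Against the last of these values, the blind forecast of 13.0 kcal/mol for the barrier in enthalpy above the complex of the two partners at ωB97M-V/def2-TZVP//B3LYP-D3(BJ)/def2-SVP in the gas phase lies 4.0 kcal/mol over the calculated value.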